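The two starting molecules are `CC(C)(C)[N+:6](=[CH2:2])[O-:8]` and `Br[C:5]#[CH:4]`. In the first, the nitrogen N6 carries a tert-butyl group, a formal positive charge and a double bond to the methylene carbon C2, which bears only hydrogens. The oxygen O8 sits on N6 with a formal negative charge. In the second, a triple bond joins C5, which bears the bromine, to C4, which bears a single hydrogen. The three-atom unit C2, N6, O8 has two open ends, and the alkyne has two carbons that differ in their substituent. Two ways of joining them can therefore be drawn.

On the path named substituted carbon at oxygen, C2-C4 forms and O8-C5 forms, and the product is `CC(C)(C)[N:6]1[CH2:2][CH:4]=[C:5](Br)[O:8]1`, with bromine on the ring carbon next to oxygen. On the path named substituted carbon at carbon, C2-C5 forms and O8-C4 forms, and the product is `CC(C)(C)N1CC(Br)=CO1`, with bromine on the ring carbon next to the methylene group. Each product is a five-membered ring that keeps one carbon-carbon double bond. In both, the double bond from nitrogen to the methylene carbon is drawn as a single bond. The reacting atoms form a ring of five atoms at the transition state on either path.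

From the structures alone, a forecaster reasoned that the carbon end of the three-atom unit would seek the alkyne carbon that bears only hydrogen. The forecaster thought that the carbon-carbon bond would be the one most sensitive to a neighbouring substituent. It reasoned that bromine would be better placed next to the arriving oxygen, where its lone pairs could support a developing positive charge on its own carbon. The forecaster argued that both effects should point the same way. The forecaster expected that the substituted carbon at oxygen path would have the lower barrier.

For the energies a convention is needed: barriers are counted from the separated molecules; unless something else is named they are given in electronic energy, in the gas phase, at ωB97M-V/def2-TZVP//B3LYP-D3(BJ)/def2-SVP. On the two barrier heights, the blind forecast that the substituted carbon at oxygen path would have the lower barrier does not hold: the barrier in electronic energy above the separated molecules at ωB97M-V/def2-TZVP//B3LYP-D3(BJ)/def2-SVP in the gas phase on the substituted carbon at oxygen path, 11.7 kcal/mol, and that on the substituted carbon at carbon path, 12.0 kcal/mol, are about the same. As for the gap itself, the barrier in electronic energy above the separated molecules at ωB97M-V/def2-TZVP//B3LYP-D3(BJ)/def2-SVP in the gas phase of the substituted carbon at carbon path and that of the substituted carbon at oxygen path lie 0.3 kcal/mol apart, which counts as about the same.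

The next question is how far each new bond has come at the saddle point; here bond orders are Wiberg bond orders in the IAO basis, at B3LYP-D3(BJ)/def2-SVP. With bromine next to oxygen, C2-C4 has made 31% of its change in bond order at the transition state of the substituted carbon at oxygen path, and O8-C5 has made 26% of its change in bond order. With bromine next to the methylene carbon, C2-C5 has made 33% of its change in bond order at the transition state of the substituted carbon at carbon path, and O8-C4 has made 26% of its change in bond order. On the place of the saddle point along the way, the transition state is early in both paths. Set side by side, the two paths are about the same in the mean share of their change in bond order that the two forming bonds have made and the synchronicity, all at the transition state.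

What lies beyond the saddle points is the ring closure to the two products. In the calculation, the reaction energy in electronic energy between the separate, relaxed molecules of the two sides at ωB97M-V/def2-TZVP//B3LYP-D3(BJ)/def2-SVP in the gas phase on the substituted carbon at oxygen path, -54.6 kcal/mol, and that on the substituted carbon at carbon path, -54.2 kcal/mol, are about the same. The barriers can also be read at the level of the geometries, where the barrier in electronic energy above the separated molecules at B3LYP-D3(BJ)/def2-SVP in the gas phase on the substituted carbon at oxygen path, 7.3 kcal/mol, and that on the substituted carbon at carbon path, 7.0 kcal/mol, are about the same. On the fork as a whole, the substituted carbon at oxygen path and the substituted carbon at carbon path lie too close to name a winner.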